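`CO[C:9](=[CH2:4])[O:6][CH2:7][C:2]#[C:3]Cc1ccccc1`

Same in both reactions: the methoxy-bearing C9 with its terminal methylene C4, the oxygen O6 linking C9 to the methylene C7, and the alkyne carbons C2 and C3 beyond it. The benzyl member is drawn as `CO[C:9](=[CH2:4])[O:6][CH2:7][C:2]#[C:3]Cc1ccccc1>>CO[C:9]([CH2:4][C:3](Cc1ccccc1)=[C:2]=[CH2:7])=[O:6]`, and the 1,3-dioxolan-2-yl member as `CO[C:9](=[CH2:4])[O:6][CH2:7][C:2]#[C:3]C1OCCO1>>CO[C:9]([CH2:4][C:3](C1OCCO1)=[C:2]=[CH2:7])=[O:6]`. In both, C4-C3 forms and O6-C7 breaks. C9-O6 rises to a double bond, C4-C9 drops to a single bond, C2-C3 drops from a triple to a double bond, and C7-C2 rises to a double bond. The reacting atoms form a ring of six atoms at the transition state, and each product carries an allene and a methyl ester.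

The one change is the group on C3: benzyl in one reaction, 1,3-dioxolan-2-yl in the other. C3 is one end of the new bond, and the group sits directly on that reacting atom. Open questions for later me: what does the swap do to the barrier, what happens to each reacting bond at the transition state, and where does each step end?

Energies now: unless the sentence names something else, read every energy as electronic energy at ωB97M-V/def2-TZVP on geometries from B3LYP-D3(BJ)/def2-SVP in the gas phase and every barrier as measured from the minimum at the reactant end of the path. For the swap on C3, going from the benzyl member to the 1,3-dioxolan-2-yl member lowers the barrier in electronic energy above the minimum at the reactant end of the path at ωB97M-V/def2-TZVP//B3LYP-D3(BJ)/def2-SVP in the gas phase by 2.0 kcal/mol, from 21.9 kcal/mol to 19.9 kcal/mol.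

On to the two transition states. Start with the bond that ends on C3: how long is C4-C3 in each? In the optimised structures, C4-C3 at the transition state of the benzyl member, 2.30 Å, is longer than that bond at the transition state of the 1,3-dioxolan-2-yl member, 2.22 Å. And the bond on the other side of the ring? Here O6-C7 at the transition state of the 1,3-dioxolan-2-yl member, 1.62 Å, is shorter than that bond at the transition state of the benzyl member, 1.75 Å.

Bond orders next: the bond orders are of Wiberg's kind, in the IAO basis, at B3LYP-D3(BJ)/def2-SVP. How much of the change have the two bonds made? The mean share of their change in bond order that the two forming and breaking bonds have made at the transition state of the benzyl member, 34%, and that at the transition state of the 1,3-dioxolan-2-yl member, 29%, are about the same. Where on the path do these structures sit? The transition state is early in both members. How evenly do the bonds change? The synchronicity at the transition state of the 1,3-dioxolan-2-yl member, 0.94, is larger than that at the transition state of the benzyl member, 0.84. Looking at the 1,3-dioxolan-2-yl member by itself, C4-C3 and O6-C7 are about equally far along at the transition state of the 1,3-dioxolan-2-yl member.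

As for where each step ends, the calculation finds that the reaction energy in electronic energy between the minima at the two ends of the path at ωB97M-V/def2-TZVP//B3LYP-D3(BJ)/def2-SVP in the gas phase for the 1,3-dioxolan-2-yl member, -45.4 kcal/mol, is lower than that for the benzyl member, -41.1 kcal/mol.

Does the barrier go with the C4-C3 distance at the transition state?

In this pair the lower barrier in electronic energy above the minimum at the reactant end of the path at ωB97M-V/def2-TZVP//B3LYP-D3(BJ)/def2-SVP in the gas phase goes with the shorter C4-C3 distance at the transition state.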